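The reactant `C1=C[C@@H:6]2[C@H](C1)[NH:5]2` is a five-membered carbon ring with one double bond, fused to a three-membered ring that holds the nitrogen N5. C6 is one of the two carbons shared by both rings. It carries the hydrogen H6, it is bonded to N5, and its neighbour in the carbon ring is a carbon of the double bond. N5 bears one hydrogen of its own.

What has to happen on the way to `C1=[C-:6][C@@H]([NH2:5])C[CH+]1`? C6-N5 breaks, which opens the small ring. C6-H6 breaks, and N5-H6 forms, so that the nitrogen ends as an amino group on the other ring-fusion carbon. The three reacting atoms make up a ring of three atoms at the transition state. As drawn, the product has a negative formal charge on C6 and a positive one on another carbon of the ring.

What would one expect from these structures alone? The forecaster reasoned that a product with separated charges and nothing around it to steady them should lie high above the reactant. It therefore expected a very large barrier and a transition state close to the product side. The forecaster thought that stretching the small ring's bond to nitrogen would be the cheapest motion and would begin before the hydrogen arrives on nitrogen. It also reasoned that the hydrogen could reach the nitrogen only while the two atoms were still close. The remaining separation and the settling of the ring should then come afterwards, so the forecaster pictured a path in two stages through a single transition state.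

Two conventions are needed for the numbers: energies are given in electronic energy at B3LYP-D3(BJ)/def2-SVP in the gas phase, unless something else is named, and a barrier is counted from the minimum at the reactant end of the path. Further, the charges are IAO charges and the bond orders are of Wiberg's kind, in the IAO basis.

Where do the three atoms stand near the start of the stretch? The calculation gives this much: 3% into the stretch of the path in which the bonds change, the electronic energy at B3LYP-D3(BJ)/def2-SVP in the gas phase stands at 24.3 kcal/mol above the minimum at the reactant end of the path; N5-H6 is 1.98 Å long (bond order 0.00), C6-H6 is 1.09 Å long (0.94), C6-N5 is 1.76 Å long (0.82).

How high is the top? The calculation gives a barrier of 63.6 kcal/mol in electronic energy above the minimum at the reactant end of the path at B3LYP-D3(BJ)/def2-SVP in the gas phase. The second level gives a barrier of 63.5 kcal/mol in electronic energy above the minimum at the reactant end of the path at ωB97M-V/def2-TZVP//B3LYP-D3(BJ)/def2-SVP in the gas phase. On the height, the blind forecast of 75.0 kcal/mol for the barrier in electronic energy above the minimum at the reactant end of the path at B3LYP-D3(BJ)/def2-SVP in the gas phase came out 11.4 kcal/mol too high.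

Where on the path does that top lie? According to the calculation, the transition state lies at 39% of the stretch of the path in which the bonds change. On its position, the blind forecast that the transition state would be late does not hold: judged by how far the bond changes have come, the transition state is central.

Beyond the top, the thing to look at is where H6 now sits between carbon and nitrogen, and what remains of the small ring's bond. The calculation finds that 52% into the stretch of the path in which the bonds change, the electronic energy at B3LYP-D3(BJ)/def2-SVP in the gas phase stands at 59.9 kcal/mol above the minimum at the reactant end of the path; N5-H6 is 1.05 Å long (bond order 0.75), C6-H6 is 1.64 Å long (0.15), C6-N5 is 1.89 Å long (0.52).

Do the bonds change one by one? For each bond the calculation marks a midpoint: C6-H6 reaches half of its change at 37% of the stretch of the path in which the bonds change, and N5-H6 reaches half of its change at 38% of that stretch. For the ring bond, C6-N5 reaches half of its change at 46% of that stretch. On the sequence, the blind forecast that C6-N5 would change before N5-H6 along the path meets numbers that point both ways: C6-N5 starts to stretch first, but the midpoints lean against the forecast and put N5-H6 ahead, though not by enough on every measure for a firm call.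

Does the path divide into parts? On its shape, the forecast that the path would run in two stages does not hold: the path runs in one stage.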